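`C=C(c1ccccc1F)/[CH:9]=[CH:1]\[CH:5]=[CH:2]/[CH3:8]>>C=C(c1ccccc1F)[CH2:9]/[CH:1]=[CH:5]\[CH:2]=[CH2:8]`

`C=C(c1ccc(C(F)(F)F)cc1)/[CH:9]=[CH:1]\[CH:5]=[CH:2]/[CH3:8]>>C=C(c1ccc(C(F)(F)F)cc1)[CH2:9]/[CH:1]=[CH:5]\[CH:2]=[CH2:8]`

One class holds both reactions shown: taken from left to right as drawn, either one is a [1,5]-sigmatropic hydrogen shift.

The single change between the two structures is the aryl ring: a 2-fluorophenyl ring in the 2-fluorophenyl member, a 4-(trifluoromethyl)phenyl ring in the 4-(trifluoromethyl)phenyl member. Note to self: both members carry the same labels, and one account of the atoms and bonds serves for the two. The left-hand side is an open-chain triene. The unlabelled carbon bearing the ring also carries a terminal methylene and is bonded to C9. From there the chain runs C9 double-bonded to C1, C1 singly bonded to C5, C5 double-bonded to C2, and C2 singly bonded to C8, a methyl end that carries H8. The right-hand side is an isomer of it, with C9 a methylene that carries H8 and C8 a terminal methylene. H8-C9 forms and H8-C8 breaks. C8-C2 rises to a double bond, and so does C5-C1. C2-C5 drops to a single bond, and so does C1-C9. Now the group. On both sides the ring stands on the unlabelled carbon, a neighbour of C9, and that puts the ring's fluorine or trifluoromethyl group further off from the atoms whose bonds change, on neither such an atom nor directly next to one. Fluorine sits on the ring carbon adjacent to the point of attachment, the trifluoromethyl group on the ring carbon opposite it.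

The reaction energies compared are electronic ones, from the single level B3LYP-D3(BJ)/def2-SVP; for both members the reaction energy is taken between the reactant and the product, each at its lowest located minimum, right-hand side less left-hand side; two reaction energies within 1.0 kcal/mol of each other are too close to call; otherwise the more negative one is named as the lower; the four numbers rest on the structures optimised in the gas phase.

In the gas phase the 2-fluorophenyl member shows a reaction energy of 3.2 kcal/mol, the 4-(trifluoromethyl)phenyl member one of 4.6 kcal/mol: the 2-fluorophenyl member is lower in reaction energy by 1.4 kcal/mol.

In a conductor-like polarizable continuum model of acetonitrile the reaction energy of the 2-fluorophenyl member is 3.5 kcal/mol and that of the 4-(trifluoromethyl)phenyl member 3.8 kcal/mol: a difference of 0.3 kcal/mol, too close to call.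

The 4-(trifluoromethyl)phenyl member's reaction energy less the 2-fluorophenyl member's equals the energy of an exchange on paper, in which the 4-(trifluoromethyl)phenyl member's reaction runs forwards and the 2-fluorophenyl member's backwards.

As the medium changes, the 2-fluorophenyl member's reaction energy shifts by +0.3 kcal/mol, the 4-(trifluoromethyl)phenyl member's by -0.8 kcal/mol; the difference reads +1.4 kcal/mol in the gas phase and +0.3 kcal/mol in the conductor-like model of acetonitrile and so changes by 1.1 kcal/mol.

In this class, where 146 pairs of 105 reactions are counted, the median shift of a reaction energy is 0.4 kcal/mol in size, the median change of a difference 0.3 kcal/mol; eight in ten differences change by 0.7 kcal/mol or less; for the 81 pairs that can be ranked in the gas phase, the ranking in the conductor-like model of acetonitrile is the same in 62, reversed in none and too close to call in 19; this pair was itself counted.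

On a further pair from this class, no correction is applied: the difference in the gas phase is taken over in the conductor-like model of acetonitrile, and eight times out of ten that misses by 0.7 kcal/mol or less; the lower member stays the lower in 62 of 81 pairs that can be ranked; single reaction energies are shifted more, but less than twice as much: 0.4 kcal/mol against 0.3 kcal/mol in the median; agreement between the two settings is counted; the accuracy of the continuum model is a separate matter.

For this pair the rule is off by 1.1 kcal/mol, a miss outside the 0.7 kcal/mol that covers eight pairs in ten; in the gas phase the lower reaction energy belongs to the 2-fluorophenyl member; in the conductor-like model of acetonitrile the call is too close.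

How often such an estimate holds was counted on some computed cases of the class; for further cases it may hold less often.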